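In `CC(C)C(=O)[C@H]1C[C@H:7]2[CH:5]=[N:4][C@@H:2]1[N:1]=[N:6]2>>CC(C)C(=O)[C@H]1C[CH:7]=[CH:5][N:4]=[CH:2]1.[N:6]#[N:1]` the bonds that have to break are C7-N6 and N1-C2, and no bond forms between atoms that were apart. Four further bonds change order as drawn: C7-C5 rises to a double bond, C2-N4 rises to a double bond, N6-N1 rises to a triple bond and N4-C5 drops to a single bond. Six bonds are touched, three of them losing one unit of bond order and three gaining one, so the drawing balances.

Now the reactant itself. C2 and C7 are bridgeheads, and three bridges of two atoms each link them. One bridge is N1 and N6, joined by a double bond, with N1 on C2 and N6 on C7. Another is N4 and C5, also joined by a double bond, with N4 on C2 and C5 on C7. The third is a methylene group on C7 and the ring carbon that carries the ketone side chain, and that carbon is bonded to C2. The side chain is an isopropyl ketone, attached through its carbonyl carbon.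

Take the nitrogen bridge away and one ring of six atoms stays: C2, N4, C5, C7, the methylene carbon and the ketone-bearing carbon. That ring already exists in the reactant, so no ring has to be built. The reactant ring holds one double bond, between N4 and C5. The product ring holds two, between C2 and N4 and between C5 and C7, with N4 and C5 now joined by a single bond. N1 and N6 leave as a molecule of dinitrogen, the other product. C2 and C7 each keep their one hydrogen, and no hydrogen changes place. The ketone side chain, the methylene group and the carbon that joins them take part in none of these changes.

How high is the pass for losing dinitrogen from this bicyclic reactant?

Each number in a solvent rests on single points at the gas-phase geometries, in electronic energy at B3LYP-D3(BJ)/def2-SVP, and is set against the gas phase; the barrier is counted from the minimum at the reactant end of the path; up to 0.5 kcal/mol counts as about the same. The calculation finds for this step a barrier of 8.0 kcal/mol in the gas phase. In the conductor-like model acetonitrile raises the barrier by 1.7 kcal/mol and toluene raises it by 1.0 kcal/mol. In SMD acetonitrile raises the barrier by 2.4 kcal/mol and toluene raises it by 1.3 kcal/mol. Between the conductor-like model and SMD the barrier differs most for acetonitrile: by 0.7 kcal/mol, SMD's being the higher. Charges are IAO charges. The labelled atoms are, as drawn, the bridgeheads C2 and C7, the nitrogens N1 and N6 of one bridge and the atoms N4 and C5 of another: at them C7-N6 and N1-C2 break, C7-C5 rises to a double bond, C2-N4 rises to a double bond, N6-N1 rises to a triple bond and N4-C5 drops to a single bond. Signs aside, the labelled atoms bear about as much charge at the transition state as at the reactant end of the path. Of every 100 steps computed alike whose labelled atoms bear about as much charge, signs aside, at the transition state, acetonitrile in the conductor-like model lowers the barrier in 51, leaves it about the same in 33 and raises it in 16: this step is one of the 16 with the higher barrier; in SMD acetonitrile raises this step's barrier.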